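How close can a forecast made from the structures alone come to the barrier and the transition state of this step?

Let us begin with what the forecaster could see and what it could not. It saw the structures, the bonds that change, the level of theory and the medium, and it saw no number of the calculation. The structures it saw are these: `C[CH2:2][CH2:4][NH2:5].N/[N:7]=[CH:6]\O>>[NH:5]=[CH2:4].C[CH2:2][CH:6](O)[NH:7]N`. Partner A is `C[CH2:2][CH2:4][NH2:5]`, which bears C2, H5, C4 and N5, and partner B is `N/[N:7]=[CH:6]\O`, which bears C6 and N7.

Read the drawing atom by atom. C4-C2 and N5-H5 break, and C2-C6 and H5-N7 form. C4-N5 rises to a double bond, and C6-N7 drops to a single bond. The ethyl group that holds C2 moves from C4 to C6, and H5 moves from N5 to N7. The reacting atoms C2, C4, N5, H5, N7 and C6 form a ring of six atoms at the transition state.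

The forecaster reasoned that moving a saturated carbon through this ring would be costly. It argued that C2 would have to be partly bonded to C4 and C6 at once. The forecaster thought that breaking the strong C4-C2 bond would add to the cost. It reasoned that the new C2-C6 bond and the growing double bond at C4-N5 would repay this only in part. The forecaster guessed a barrier from these costs. The forecaster expected the hydrogen transfer to be further along than the carbon transfer at the transition state. It reasoned that the C2-C6 contact should still be long, since alkyl migrations should need stretched geometries. The forecaster judged that bond-breaking and bond-forming should balance, and it concluded that the transition state should sit centrally along the path.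

Now for the calculation. Energies are given in electronic energy at M06-2X/def2-TZVP//B3LYP-D3(BJ)/def2-SVP in the gas phase, unless something else is named, and a barrier is counted from the separated molecules. Start with what each partner pays to reach its transition-state shape: the electronic distortion energy of partner B at B3LYP-D3(BJ)/def2-SVP in the gas phase, 25.9 kcal/mol, is smaller than that of partner A, 89.0 kcal/mol. The two distorted partners then meet with an electronic interaction energy of -32.2 kcal/mol between the two distorted partners at the transition state at B3LYP-D3(BJ)/def2-SVP in the gas phase. The 89.0 kcal/mol of electronic energy to distort partner A, the 25.9 kcal/mol of electronic energy to distort partner B and the electronic interaction energy of -32.2 kcal/mol between them add up to the barrier of 82.7 kcal/mol in electronic energy above the separated molecules at B3LYP-D3(BJ)/def2-SVP in the gas phase. Next comes a 91.7 kcal/mol barrier in electronic energy above the separated molecules at M06-2X/def2-TZVP//B3LYP-D3(BJ)/def2-SVP in the gas phase. The blind forecast of 55.0 kcal/mol for the barrier in electronic energy above the separated molecules at M06-2X/def2-TZVP//B3LYP-D3(BJ)/def2-SVP in the gas phase was 36.7 kcal/mol too low. For the step as a whole, the calculation has a 12.4 kcal/mol reaction energy in electronic energy between the separate, relaxed molecules of the two sides at M06-2X/def2-TZVP//B3LYP-D3(BJ)/def2-SVP in the gas phase.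

On to the geometry. The path runs in one stage. The optimised saddle point has C2-C6 measuring 2.17 Å at the transition state. The forecast of 2.20 Å for C2-C6 was 0.03 Å too long, which counts as a hit. Turn now to the hydrogen on its way to N7, with H5-N7 measuring 1.47 Å. The forecast of 1.35 Å for H5-N7 was 0.12 Å too short. The breaking bonds start from C4-C2 measuring 1.54 Å at the reactant end of the path and N5-H5 measuring 1.02 Å. At the saddle point the structure has C4-C2 measuring 2.43 Å at the transition state and N5-H5 measuring 1.14 Å.

Two terms come next: by bond order is meant the Wiberg bond order in the IAO basis, by charge the IAO charge, at B3LYP-D3(BJ)/def2-SVP. Charge moves between the partners: partner A has given up 0.18 e of charge at the transition state, and partner B has taken up 0.18 e of charge at the transition state. Take the new bonds: C2-C6 has made 45% of its change in bond order at the transition state, and H5-N7 has made 32% of its change in bond order. Take the old bonds: C4-C2 has made 70% of its change in bond order, and N5-H5 has made 35% of its change in bond order. By these bond orders, the forecast that the hydrogen transfer would be further along than the carbon transfer does not hold. For the hydrogen, along the path N5-H5 and H5-N7 change together. Over the whole ring, the four forming and breaking bonds have made 46% of their change in bond order on average at the transition state. The blind forecast that the transition state would be central holds: this is a central transition state.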